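Which groups sit at the carbonyl carbon in `C[Si](C)(C)C[C:9]1=[CH:4][C@@H:5](C)[C:1](=[O:7])[CH2:6]1>>C[Si](C)(C)C[C:9](/[CH:4]=[CH:5]\C)=[CH2:6].[C-:1]#[O+:7]`? C1 carries O7 and is bonded to C5, which bears a methyl group and one hydrogen, and to C6, a methylene carbon.

The step drawn here, read from left to right, is a cheletropic loss of carbon monoxide from a cyclic ketone to a diene.

What is each molecule? The reactant `C[C@@H:5]1[CH:4]=[C:9](C[Si](C)(C)C)[CH2:6][C:1]1=[O:7]` is a ring of five carbon atoms. Its double bond joins C4 and C9, and C9 bears a trimethylsilylmethyl group. C5 is a stereocentre in this ring. Two molecules stand on the product side: the open-chain diene `C=C(/C=C\C)C[Si](C)(C)C` and carbon monoxide `[C-]#[O+]`.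

Which bonds are gone? C5-C1 breaks and C6-C1 breaks. C1 and O7 are the two atoms of the carbon monoxide, drawn with a triple bond, a negative formal charge on C1 and a positive one on O7.

Which bonds are new in the diene? C5-C4 rises to a double bond and C9-C6 rises to a double bond, and C4-C9 drops to a single bond. C6 is now a methylene end. How is the C5-C4 double bond drawn? It is cis: C9 on C4 and the methyl group on C5 stand on the same side.

The energies are electronic, in the gas phase; the geometries come from B3LYP-D3(BJ)/def2-SVP and stay the same at both levels; each reaction energy is taken between the separate, relaxed molecules of the two sides.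

The reaction energy of this step is 26.0 kcal/mol at M06-2X/def2-TZVP, 27.7 kcal/mol at ωB97M-V/def2-TZVP; the shift is +1.7 kcal/mol.

For this class (454 counted steps), the median shift is +1.8 kcal/mol, with eight of ten between +1.0 kcal/mol and +2.6 kcal/mol; among those counted, this step lies inside that span.

With a further step of this class in hand, add 1.8 kcal/mol to the value at M06-2X/def2-TZVP, and the result estimates that step's reaction energy at ωB97M-V/def2-TZVP, with a margin of 0.8 kcal/mol, as far as that span reaches from the median; the margin is on the shift between the two levels alone, not on how accurate either level is.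

For this step the rule yields 26.0 kcal/mol plus 1.8 kcal/mol, that is 27.8 kcal/mol; the value computed at ωB97M-V/def2-TZVP is 27.7 kcal/mol, a gap of 0.1 kcal/mol, inside the margin.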